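`O=[S:6]1CCC1.N#Cc1ccc([C:4](=[O:2])[O:8][OH:5])cc1`

How high is the barrier of this step, and how much does that number depend on the level of theory?

Let us begin with the drawn structures, and then come to the energies one at a time. In the first molecule, S6 is a member of a four-membered ring, with a methylene group on each side of it, and it carries one doubly bonded oxygen. In the second molecule, C4 is attached to a benzene ring, and a cyano group stands at the opposite position of that ring. C4 also carries a doubly bonded O2 and a singly bonded O8. O8 is joined to O5, and O5 bears H5.

Written out with its labels, the reaction is `O=[S:6]1CCC1.N#Cc1ccc([C:4](=[O:2])[O:8][OH:5])cc1>>O=[S:6]1(=[O:5])CCC1.N#Cc1ccc([C:4]([OH:2])=[O:8])cc1`.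

Now compare the two sides atom by atom. S6-O5 forms, and S6 ends up with two oxygens. O5-O8 breaks. O5-H5 breaks as well, and H5-O2 forms, which puts H5 on the oxygen that was doubly bonded to C4. C4-O2 drops to a single bond, and O8-C4 rises to a double bond. So two bonds form and two break.

As drawn, from left to right, this step is an oxidation of a sulfoxide to a sulfone by a peracid. The barrier is computed for the neutral sulfoxide and the neutral peracid in the gas phase, so it gives no rate, and this step alone does not show how a sulfoxide compares with its sulfide.

What does this exchange of bonds cost in energy, and how far does the answer differ between levels? The saddle point and the minima on both sides were optimised at B3LYP-D3(BJ)/def2-SVP, and every other level is a single point on those geometries. The setting, unless another is named: electronic energy, B3LYP-D3(BJ)/def2-SVP, the gas phase, with a barrier measured from the separated molecules.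

Take the shifts one at a time, beginning with the level that keeps the basis set of the geometry. There, with B3LYP-D3(BJ)/def2-SVP as the reference, B3LYP/def2-SVP//B3LYP-D3(BJ)/def2-SVP gives a barrier, counted from the separated molecules, that is 4.3 kcal/mol higher, in electronic energy in the gas phase. Now go to the other basis set and keep the functional: with B3LYP-D3(BJ)/def2-SVP as the reference, B3LYP-D3(BJ)/def2-TZVP//B3LYP-D3(BJ)/def2-SVP gives a barrier, counted from the separated molecules, that is 1.3 kcal/mol higher, in electronic energy in the gas phase. Two further functionals remain, both on that same basis set. For the first of them, with B3LYP-D3(BJ)/def2-SVP as the reference, PBE0-D3(BJ)/def2-TZVP//B3LYP-D3(BJ)/def2-SVP gives a barrier, counted from the separated molecules, that is 4.8 kcal/mol higher, in electronic energy in the gas phase. For the second, with B3LYP-D3(BJ)/def2-SVP as the reference, ωB97M-V/def2-TZVP//B3LYP-D3(BJ)/def2-SVP gives a barrier, counted from the separated molecules, that is 11.8 kcal/mol higher, in electronic energy in the gas phase.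

What do the barriers themselves come to, then? Set out level by level, on the geometries optimised at B3LYP-D3(BJ)/def2-SVP, the saddle point's and those of the minima on both sides, the barrier in electronic energy above the separated molecules in the gas phase comes to 4.3 kcal/mol at B3LYP-D3(BJ)/def2-SVP, 8.6 kcal/mol at B3LYP/def2-SVP, 5.6 kcal/mol at B3LYP-D3(BJ)/def2-TZVP, 9.1 kcal/mol at PBE0-D3(BJ)/def2-TZVP and 16.1 kcal/mol at ωB97M-V/def2-TZVP.

A second question concerns the two ends of the step alone: what separates the molecules on the left from those on the right? The geometry's own level has a reaction energy that comes to -52.1 kcal/mol in electronic energy between the separate, relaxed molecules of the two sides at B3LYP-D3(BJ)/def2-SVP in the gas phase. Taking the levels in the same order as before, the next entry is a reaction energy that comes to -51.2 kcal/mol in electronic energy between the separate, relaxed molecules of the two sides at B3LYP/def2-SVP//B3LYP-D3(BJ)/def2-SVP in the gas phase. After it stands a reaction energy that comes to -68.4 kcal/mol in electronic energy between the separate, relaxed molecules of the two sides at B3LYP-D3(BJ)/def2-TZVP//B3LYP-D3(BJ)/def2-SVP in the gas phase. Then comes a reaction energy that comes to -71.0 kcal/mol in electronic energy between the separate, relaxed molecules of the two sides at PBE0-D3(BJ)/def2-TZVP//B3LYP-D3(BJ)/def2-SVP in the gas phase. The final entry is a reaction energy that comes to -70.3 kcal/mol in electronic energy between the separate, relaxed molecules of the two sides at ωB97M-V/def2-TZVP//B3LYP-D3(BJ)/def2-SVP in the gas phase.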